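`COc1ccc([S@@:4](=[O:9])[CH:7](C)[CH3:6])cc1>>COc1ccc([S:4][OH:9])cc1.C[CH:7]=[CH2:6]`

`C[CH:7]([CH3:6])[S@:4](c1ccc(OC(F)(F)F)cc1)=[O:9]>>C[CH:7]=[CH2:6].FC(F)(F)Oc1ccc([S:4][OH:9])cc1`

The two reactions shown share their class: either one, taken from left to right as drawn, is a sulfoxide syn elimination.

The methoxy member and the trifluoromethoxy member differ at one place: the carbon of the oxygen-bound group on the benzene ring bears three hydrogen atoms in the methoxy member and three fluorine atoms in the trifluoromethoxy member. On the left-hand side of each reaction stands a single molecule, a sulfoxide. Its sulfur S4 carries the benzene ring, the oxygen O9 and the central carbon C7 of an isopropyl group; one of the two methyl carbons of that isopropyl group is C6, which holds H6. On the right-hand side stand two molecules. One is propene, built from C7, C6 and the remaining methyl carbon. The other holds the benzene ring with S4 on it, and S4 now carries O9 as a hydroxyl oxygen bearing the former H6. In both members the new bond is H6-O9. The bonds H6-C6 and C7-S4 are gone. C6-C7 rises to a double bond in propene. The sulfur-oxygen bond is drawn double on the left-hand side and single on the right-hand side. The changed group stands on none of the atoms S4, O9, C7, C6 and H6, and on no atom next to them: it sits on the ring carbon opposite the one bonded to S4. On the left-hand side it belongs to the sulfoxide; on the right-hand side it belongs to the sulfur-bearing product, and propene holds no part of it.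

A difference of 1.0 kcal/mol or less is too close to call; above that, the lower reaction energy is the more negative or less positive one; the reaction energies compared are electronic ones, for the gas phase; for both members the reaction energy is taken between the separate, relaxed molecules of the two sides, right-hand side less left-hand side; the four numbers rest on the structures optimised at B3LYP-D3(BJ)/def2-SVP.

The reaction energies at B3LYP-D3(BJ)/def2-SVP are 14.8 kcal/mol (the methoxy member) and 13.3 kcal/mol (the trifluoromethoxy member): a difference of 1.5 kcal/mol, and the trifluoromethoxy member lies lower.

For the reaction energy at B3LYP-D3(BJ)/def2-TZVP the calculation returns 20.4 kcal/mol for the methoxy member and 18.8 kcal/mol for the trifluoromethoxy member, so that the trifluoromethoxy member lies 1.6 kcal/mol lower.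

The difference, the trifluoromethoxy member's reaction energy less the methoxy member's, is itself a reaction energy: that of a formal exchange, the trifluoromethoxy member's reaction run forwards and the methoxy member's run backwards.

Between B3LYP-D3(BJ)/def2-SVP and B3LYP-D3(BJ)/def2-TZVP the shifts in reaction energy are +5.6 kcal/mol for the methoxy member, +5.5 kcal/mol for the trifluoromethoxy member: the difference goes from -1.5 kcal/mol to -1.6 kcal/mol, a change of 0.1 kcal/mol.

From 76 reactions of this class 80 pairs were formed and counted: signs aside, the median is 5.0 kcal/mol for a reaction energy's shift and 0.7 kcal/mol for a difference's change, and 1.2 kcal/mol bounds the change in eight pairs out of ten; 46 pairs can be ranked at B3LYP-D3(BJ)/def2-SVP, and at B3LYP-D3(BJ)/def2-TZVP the ranking is unchanged in 41, reversed in none and lost, as too close, in 5; this pair is one of the pairs counted for the class.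

For a pair of the class that was not counted, the difference at B3LYP-D3(BJ)/def2-SVP serves as the estimate at B3LYP-D3(BJ)/def2-TZVP, to within 1.2 kcal/mol eight times out of ten; in 41 of the 46 ranked pairs the lower member stays the same; one reaction energy alone shifts by 5.0 kcal/mol in the median, at least double the 0.7 kcal/mol of a difference; whether either level is right in itself, these counts do not say.

This pair: a change of 0.1 kcal/mol in the difference, within the 1.2 kcal/mol that covers eight pairs in ten; at B3LYP-D3(BJ)/def2-SVP as at B3LYP-D3(BJ)/def2-TZVP, the lower reaction energy belongs to the trifluoromethoxy member.

How often such an estimate holds was counted on some computed cases of the class; for further cases it may hold less often.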